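One new bond has to be made in `CCC/[C:2]([CH:3]=[CH2:6])=[CH:4]/[CH:5]=[C:9]=O>>CCC[C:2]1=[CH:3][CH2:6][C:9](=O)[CH:5]=[CH:4]1`, and that bond is C9-C6. As drawn, from left to right, this step is a six-electron ring closure of a dienylketene to a cyclohexa-2,4-dienone. C5-C4 rises to a double bond, and C2-C3 rises to a double bond. C9-C5, C4-C2 and C3-C6 each drop to a single bond, and no bond breaks. The product is a six-membered ring.

Who sits at the reacting atoms? C9 is the ketene carbon, bonded to the oxygen and to C5. C6 is the methylene end of the vinyl group on C2. C2 also bears the propyl group, and no bond within that group changes.

What has to be known? How far apart are C9 and C6 at the transition state, and how much of the new bond exists there? Do the five other bonds keep pace with it? Is there an intermediate on the way? Does charge pass between the two ends of the new bond? And how high is the climb?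

Start with the geometry. The optimised structure has a single imaginary frequency of 478i cm-1, with C9-C6 at 2.21 Å at the transition state. The finished ring has C9-C6 at 1.53 Å at the product end of the path.

Now the question of progress. The bond orders are of Wiberg's kind, in the IAO basis and the charges are IAO charges, at B3LYP-D3(BJ)/def2-SVP. The new bond stands at a bond order of 0.28 for C9-C6 at the transition state, and C9-C6 has covered 27% of the way to its product bond order. For the two bonds on their way to double bonds, the calculation has a bond order of 1.28 for C5-C4 and a bond order of 1.23 for C2-C3. The three bonds on their way to single bonds show a bond order of 1.46 for C9-C5, a bond order of 1.53 for C4-C2 and a bond order of 1.60 for C3-C6. This is an early transition state.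

Does anything stop along the way? The path has a single stage.

Next, the two ends of the new bond. The calculation places 0.44 e on C9 at the reactant end of the path and -0.29 e on C6. Moving on to the transition state, the same two atoms hold 0.40 e on C9 at the transition state and -0.33 e on C6.

Only now comes the energy. Energies are given in free energy (low modes after Grimme, 1 atm) at PBE0-D3(BJ)/def2-SVP//B3LYP-D3(BJ)/def2-SVP in the gas phase, unless something else is named, and a barrier is counted from the minimum at the reactant end of the path. The climb comes out as a 5.9 kcal/mol barrier in free energy (low modes after Grimme, 1 atm) above the minimum at the reactant end of the path at PBE0-D3(BJ)/def2-SVP//B3LYP-D3(BJ)/def2-SVP in the gas phase. Where does the step end? It closes with a -32.5 kcal/mol reaction energy in free energy (low modes after Grimme, 1 atm) between the minima at the two ends of the path at PBE0-D3(BJ)/def2-SVP//B3LYP-D3(BJ)/def2-SVP in the gas phase.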